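On seeing `C=N/[C:4](N)=[C:6](\[NH2:1])[C:9](=O)O` and `C=N[C:4](N)([C-:6]=[NH2+:1])[C:9](=O)O`, the forecaster thought of a shift of the acid group from one carbon to its neighbour. The drawn structures say as much. In the reactant the carboxyl carbon C9 sits on C6, which also carries the amino nitrogen N1. C6 is double-bonded to C4, and C4 carries an amino group and the imine nitrogen. In the product C9 sits on C4, and C6 is drawn with a negative charge next to a positively charged N1. So C9-C6 breaks and C9-C4 forms, and the three carbons C9, C6 and C4 make up a ring of three atoms while the group passes across.

The forecaster reasoned that C4 would be a reluctant place for the carboxyl group to land, given the two nitrogen groups already on it. It thought that a carboxyl carbon should be a poor migrating group, in the mistaken belief that such a carbon has nothing to spread the partial bonding in the bridge, when in fact its carbonyl π system can do so. The forecaster argued that the product would give up the conjugation of the starting material and carry separated charges with no medium around to support them. From this the forecaster concluded that the climb should be costly. The forecaster inferred that a step so costly in energy should have a saddle point looking like the product. It pictured the new bond to C4 as already fairly short there, and it expected the old bond to C6 to be stretched a good deal further.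

Now the calculation, beginning with the geometry of the bridge. The old bond starts with C9-C6 measuring 1.46 Å at the reactant end of the path. At the saddle point the calculation gives C9-C6 measuring 1.88 Å at the transition state. On this breaking bond, the forecast of 2.15 Å for C9-C6 was 0.27 Å too long. The new bond is the other side of the triangle, and the calculation gives C9-C4 measuring 1.81 Å. On this forming bond, the forecast of 1.90 Å for C9-C4 was 0.09 Å too long, which counts as a hit. When the shift is complete the calculation gives C9-C4 measuring 1.55 Å at the product end of the path.

How far has each bond come when the group is at the top of the pass? A word on the yardstick: bond orders are Wiberg bond orders in the IAO basis and charges are IAO charges, at B3LYP-D3(BJ)/def2-SVP. By that yardstick the calculation gives a bond order of 0.46 for C9-C6 at the transition state and a bond order of 0.50 for C9-C4. Set against the whole change of each bond, C9-C6 stands at 58% of its change in bond order, and C9-C4 stands at 57% of its change in bond order. The calculation also gives a synchronicity of 0.98 at the transition state. As for the course of the shift, along the path C9-C6 and C9-C4 change together. On where the saddle point lies along the way, the blind forecast that the transition state would be late does not hold: the transition state is central.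

The two bonds that stay in place are worth a look as well. For the bond between the two bridge carbons the calculation gives a bond order of 1.15 for C6-C4 at the transition state. For the bond from C6 to its nitrogen it gives a bond order of 1.42 for C6-N1.

What remains is the cost. For the bookkeeping, energies are given in electronic energy at ωB97M-V/def2-TZVP//B3LYP-D3(BJ)/def2-SVP in the gas phase, unless something else is named, and a barrier is counted from the minimum at the reactant end of the path. Between the two ends the calculation gives a reaction energy of 36.4 kcal/mol in electronic energy between the minima at the two ends of the path at ωB97M-V/def2-TZVP//B3LYP-D3(BJ)/def2-SVP in the gas phase. For the climb, two other functionals come before the reference one. One calculation gives a 64.9 kcal/mol barrier in electronic energy above the minimum at the reactant end of the path at B3LYP-D3(BJ)/def2-SVP in the gas phase. Another gives a 64.0 kcal/mol barrier in electronic energy above the minimum at the reactant end of the path at M06-2X/def2-TZVP//B3LYP-D3(BJ)/def2-SVP in the gas phase. The reference calculation gives a 63.2 kcal/mol barrier in electronic energy above the minimum at the reactant end of the path at ωB97M-V/def2-TZVP//B3LYP-D3(BJ)/def2-SVP in the gas phase. On that height, the blind forecast of 55.0 kcal/mol for the barrier in electronic energy above the minimum at the reactant end of the path at ωB97M-V/def2-TZVP//B3LYP-D3(BJ)/def2-SVP in the gas phase was 8.2 kcal/mol too low.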